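I start with the drawing: `FC(F)(F)O/[CH:3]=[CH:1]/[CH2:4][O:2][C:6](C(F)(F)F)=[NH:9]>>FC(F)(F)O[C@H:3]([NH:9][C:6](C(F)(F)F)=[O:2])[CH:1]=[CH2:4]`

On C3 sits the trifluoromethoxy group, and C3 is double-bonded to C1. C1 is bonded to the methylene carbon C4. C4 carries O2, and O2 is bonded to C6. C6 bears the trifluoromethyl group and a double bond to N9, which carries one hydrogen. So the chain runs from N9 through C6, O2, C4 and C1 to C3, and its two ends are the atoms that must meet.

Now I commit to the bond changes. N9-C3 forms. O2-C4 breaks. C6-O2 rises to a double bond. C4-C1 rises to a double bond. N9-C6 drops to a single bond. C1-C3 drops to a single bond. In the product, C3 holds both N9 and the trifluoromethoxy group.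

As drawn, from left to right, this step is a [3,3]-sigmatropic rearrangement of an allylic imidate to an amide (the Overman type).

At the saddle point the six atoms N9, C3, C1, C4, O2 and C6 form a ring, and its shape is a chair. That saddle point and the minima on both sides were optimised at B3LYP-D3(BJ)/def2-SVP. Every other level here is a single point on those geometries. What does each other level do to the barrier? What height does each level give? And what lies between reactant and product?

The setting, unless another is named: electronic energy, B3LYP-D3(BJ)/def2-SVP, the gas phase, with a barrier measured from the reactant at its lowest located minimum.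

I go level by level, basis sets first. In electronic energy in the gas phase, the change from B3LYP-D3(BJ)/def2-SVP to B3LYP-D3(BJ)/6-31G(d)//B3LYP-D3(BJ)/def2-SVP lowers the barrier, counted from the reactant at its lowest located minimum, by 1.1 kcal/mol. I take the next basis set. In electronic energy in the gas phase, the change from B3LYP-D3(BJ)/def2-SVP to B3LYP-D3(BJ)/def2-TZVP//B3LYP-D3(BJ)/def2-SVP moves the barrier, counted from the reactant at its lowest located minimum, by 0.9 kcal/mol: the two values count as about the same. The last level differs in both functional and basis set. In electronic energy in the gas phase, the change from B3LYP-D3(BJ)/def2-SVP to M06-2X/def2-TZVP//B3LYP-D3(BJ)/def2-SVP raises the barrier, counted from the reactant at its lowest located minimum, by 6.9 kcal/mol.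

Now I turn to the heights themselves. The barrier in electronic energy above the reactant at its lowest located minimum in the gas phase, always with the saddle point and the minima on both sides as optimised at B3LYP-D3(BJ)/def2-SVP, comes to 31.6 kcal/mol at B3LYP-D3(BJ)/def2-SVP, 30.5 kcal/mol at B3LYP-D3(BJ)/6-31G(d), 30.7 kcal/mol at B3LYP-D3(BJ)/def2-TZVP and 38.5 kcal/mol at M06-2X/def2-TZVP.

The end points come next, in the same order of levels. The step starts from a -20.4 kcal/mol reaction energy between the reactant and the product, each at its lowest located minimum, in electronic energy at B3LYP-D3(BJ)/def2-SVP in the gas phase. Then comes a -18.4 kcal/mol reaction energy between the reactant and the product, each at its lowest located minimum, in electronic energy at B3LYP-D3(BJ)/6-31G(d)//B3LYP-D3(BJ)/def2-SVP in the gas phase. The next value is a -18.3 kcal/mol reaction energy between the reactant and the product, each at its lowest located minimum, in electronic energy at B3LYP-D3(BJ)/def2-TZVP//B3LYP-D3(BJ)/def2-SVP in the gas phase. Last stands a -16.2 kcal/mol reaction energy between the reactant and the product, each at its lowest located minimum, in electronic energy at M06-2X/def2-TZVP//B3LYP-D3(BJ)/def2-SVP in the gas phase.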